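`Fc1ccc([C@H:3]([CH:4]=[CH2:5])[O:7][C:9](C(Cl)(Cl)Cl)=[NH:6])cc1`

Notes to self, reading the structures first. C3 bears one hydrogen, a para-fluorophenyl ring, O7 and C4. C4 and C5 are the two carbons of a terminal alkene, with C5 an unsubstituted methylene end. O7 links C3 to C9, and C9 carries a trichloromethyl group and a double bond to N6, which holds one hydrogen.

The step as drawn: `Fc1ccc([C@H:3]([CH:4]=[CH2:5])[O:7][C:9](C(Cl)(Cl)Cl)=[NH:6])cc1>>Fc1ccc(/[CH:3]=[CH:4]/[CH2:5][NH:6][C:9](C(Cl)(Cl)Cl)=[O:7])cc1`.

As drawn, from left to right, this step is a [3,3]-sigmatropic rearrangement of an allylic imidate to an amide (the Overman type).

Reading the drawing across the arrow: N6-C5 forms and O7-C3 breaks. C9-O7 rises to a double bond and N6-C9 drops to a single bond. C3-C4 rises to a double bond and C4-C5 drops to a single bond. On the right the fluorophenyl ring sits on a trans alkene, and C9 is a carbonyl carbon bonded to N6 and the trichloromethyl group.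

Now what one would expect from these groups. The forecaster reasoned that the secondary benzylic position at C3 would give the breaking carbon-oxygen bond substantial cationic character. It reasoned that the aryl ring would stabilize that character. It expected the unsubstituted terminal carbon C5 to gain no extra stabilization from the forming bond. The forecaster concluded that cleavage of O7-C3 should run ahead of formation of N6-C5. It expected both changes in a single stage, with one transition state and no intermediate. It judged that transition state to be central. The forecaster reasoned that an amide carbonyl in place of the imidate and a conjugated alkene in place of an isolated one would release energy and would keep the barrier in check. It guessed a figure for that barrier.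

Now the calculation, walking from the reactant end toward the product end. What follows is electronic energy at B3LYP-D3(BJ)/def2-SVP in the gas phase wherever nothing else is named, with each barrier counted from the minimum at the reactant end of the path. The path computed for this step runs through the chair saddle point. The bond orders are of Wiberg's kind, in the IAO basis.

The bonds to watch are N6-C5 and O7-C3. 25% into the stretch of the path in which the bonds change, the electronic energy at B3LYP-D3(BJ)/def2-SVP in the gas phase stands at 22.8 kcal/mol above the minimum at the reactant end of the path; N6-C5 is 2.57 Å long (bond order 0.09), O7-C3 is 1.82 Å long (0.54).

Where does the transition state lie? The transition state lies at 41% of the stretch of the path in which the bonds change. The blind forecast that the transition state would be central holds: judged by how far the bond changes have come at the transition state, 41% on average (under 40% early, over 60% late), the transition state is central; the per cent of the stretch says where it lies on the way, which is another measure.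

How high is the transition state? The calculation gives a barrier of 32.0 kcal/mol in electronic energy above the minimum at the reactant end of the path at ωB97M-V/def2-TZVP//B3LYP-D3(BJ)/def2-SVP in the gas phase. Beside it stands a barrier of 24.8 kcal/mol in electronic energy above the minimum at the reactant end of the path at B3LYP-D3(BJ)/def2-SVP in the gas phase. The blind forecast of 26.0 kcal/mol for the barrier in electronic energy above the minimum at the reactant end of the path at B3LYP-D3(BJ)/def2-SVP in the gas phase lies 1.2 kcal/mol over the calculated value and counts as a hit.

Do N6-C5 and O7-C3 change together or one after the other? The blind forecast that O7-C3 would change before N6-C5 along the path holds: along the path O7-C3 changes before N6-C5. O7-C3 reaches half of its change at 32% of the stretch of the path in which the bonds change, and N6-C5 reaches half of its change at 64% of that stretch.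

The blind forecast that the path would run in one stage holds: the path runs in one stage.

The next stop is again for N6-C5 and O7-C3. 77% into the stretch of the path in which the bonds change, the electronic energy at B3LYP-D3(BJ)/def2-SVP in the gas phase stands at 13.1 kcal/mol above the minimum at the reactant end of the path; N6-C5 is 1.86 Å long (bond order 0.68), O7-C3 is 2.34 Å long (0.07).

At 77% of that stretch the path is not yet at its end: the energy there lies 36.7 kcal/mol above the minimum at the product end of the path. Last comes a reaction energy in electronic energy between the minima at the two ends of the path at B3LYP-D3(BJ)/def2-SVP in the gas phase that comes to -23.6 kcal/mol.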